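I start with the drawing: `CC(C)C[C:2]#[N+:6][CH2-:5].CN(C)[C:1]#[N:8]>>CC(C)C[C:2]1=[N:6][CH2:5][N:8]=[C:1]1N(C)C`. On the left, C2 carries an isobutyl group and is triple-bonded to N6. N6 bears the formal plus charge. Its other neighbour is C5, a methylene end with the formal minus charge. The other molecule has a dimethylamino group on C1, and C1 is triple-bonded to N8. Now I read across the arrow. Two bonds form: C2-C1 and C5-N8. The product has a five-membered ring. The dimethylamino group and the isobutyl group both stay where they were.

The step drawn here, read from left to right, is a 1,3-dipolar cycloaddition of a nitrile ylide to a cyano group.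

I want the height of the saddle point. How high is it? Which number do I call the barrier? How far does that number move with the kind of energy? How far does it move with the level?

Unless something else is named, an energy here is an electronic energy at ωB97M-V/def2-TZVP on geometries from B3LYP-D3(BJ)/def2-SVP in the gas phase and a barrier is counted from the separated molecules. My starting value is a 7.3 kcal/mol barrier at ωB97M-V/def2-TZVP//B3LYP-D3(BJ)/def2-SVP in the gas phase, in electronic energy, above the separated molecules.

Now I go from one kind of energy to the next. Zero-point energy is the first addition. With it in, I write down an 8.8 kcal/mol barrier at ωB97M-V/def2-TZVP//B3LYP-D3(BJ)/def2-SVP in the gas phase, in electronic energy with zero-point energy, above the separated molecules. Next I write down an 8.2 kcal/mol barrier at ωB97M-V/def2-TZVP//B3LYP-D3(BJ)/def2-SVP in the gas phase, in enthalpy, above the separated molecules. Free energy comes after that. I take the harmonic form, and the calculation places it at a 21.8 kcal/mol barrier at ωB97M-V/def2-TZVP//B3LYP-D3(BJ)/def2-SVP in the gas phase, in free energy (harmonic, 1 atm), above the separated molecules.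

The treatment after Grimme gives each vibration an entropy between that of a harmonic oscillator and that of a free rotor, the softer the vibration the closer to the rotor, while zero-point energy and enthalpy stay harmonic. With that treatment I have a 22.6 kcal/mol barrier at ωB97M-V/def2-TZVP//B3LYP-D3(BJ)/def2-SVP in the gas phase, in free energy (low modes after Grimme, 1 atm), above the separated molecules.

Last is the standard state. I go back to the harmonic form and note a 19.9 kcal/mol barrier at ωB97M-V/def2-TZVP//B3LYP-D3(BJ)/def2-SVP in the gas phase, in free energy (harmonic, 1 M), above the separated molecules. Beside it, with the low modes after Grimme, stands a 20.7 kcal/mol barrier at ωB97M-V/def2-TZVP//B3LYP-D3(BJ)/def2-SVP in the gas phase, in free energy (low modes after Grimme, 1 M), above the separated molecules.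

Now the level. I keep the geometries and turn to other levels. One set of structures, the saddle point and the minima on both sides as optimised at B3LYP-D3(BJ)/def2-SVP, gives a barrier in electronic energy above the separated molecules in the gas phase of 5.3 kcal/mol at B3LYP-D3(BJ)/def2-SVP, 7.4 kcal/mol at M06-2X/6-311+G(d,p), 5.3 kcal/mol at M06-2X/6-31G(d), 7.6 kcal/mol at ωB97X-D/6-311+G(d,p) and 7.3 kcal/mol at ωB97M-V/def2-TZVP. I line each one up against the level of the geometries. Going from B3LYP-D3(BJ)/def2-SVP to M06-2X/6-31G(d)//B3LYP-D3(BJ)/def2-SVP, in electronic energy in the gas phase, moves the barrier, counted from the separated molecules, by 0.0 kcal/mol: the two values count as about the same. Next, going from B3LYP-D3(BJ)/def2-SVP to M06-2X/6-311+G(d,p)//B3LYP-D3(BJ)/def2-SVP, in electronic energy in the gas phase, raises the barrier, counted from the separated molecules, by 2.1 kcal/mol. Then, going from B3LYP-D3(BJ)/def2-SVP to ωB97X-D/6-311+G(d,p)//B3LYP-D3(BJ)/def2-SVP, in electronic energy in the gas phase, raises the barrier, counted from the separated molecules, by 2.3 kcal/mol.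

Now where the step leads. The step has a -60.6 kcal/mol reaction energy at B3LYP-D3(BJ)/def2-SVP in the gas phase, in electronic energy, between the minima at the two ends of the path. It shows a -66.4 kcal/mol reaction energy at ωB97M-V/def2-TZVP//B3LYP-D3(BJ)/def2-SVP in the gas phase, in electronic energy, between the minima at the two ends of the path.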